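I start with the drawing: `CC(=O)/[N:3]=[C:9](\[S-])[NH3+:8].[OH2:2]>>CC(=O)[NH:3][C:9](=S)[NH2:8].[OH2:2]`. Partner A is `CC(=O)/[N:3]=[C:9](/[NH3+:8])[S-]`, which bears N3, H8, N8 and C9, and partner B is `[OH2:2]`, which bears O2 and H2. N3 carries the acetyl group and stands double-bonded to C9. C9 also carries the sulfur, drawn with a negative charge, and N8, drawn with a positive charge. N8 bears three hydrogens, and H8 is one of them. Partner B is one oxygen with its two hydrogens, and H2 is one of them.

The step drawn here, read from left to right, is a proton transfer step of an addition of a nitrogen nucleophile to a heterocumulene (the proton moves in the zwitterion over one relay molecule).

Now I count the bonds. Two must break: H8-N8 and O2-H2. Two must form: H8-O2 and N3-H2. I trace the hydrogens. H8 goes from N8 to O2. H2 goes from O2 to N3. In the drawing N3-C9 drops to a single bond, and the sulfur ends up double-bonded to C9. That leaves me with three questions. Does each hydrogen make its own separate move, or do all four bonds change in one sweep? How far has each bond come at the saddle point? Which partner gives up charge?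

I take the path itself next. The path runs in one stage. I go to the saddle point and read the four distances. The optimised structure has 1.40 Å for H8-O2 and 1.21 Å for N3-H2 and 1.16 Å for H8-N8 and 1.31 Å for O2-H2 at the transition state. I compare those with the starting structures, which have an O2-H2 distance of 0.98 Å at the reactant end of the path and an H8-N8 distance of 1.05 Å.

Distances alone leave the progress of each bond open, so I turn to bonding. By bond order is meant the Wiberg bond order in the IAO basis, by charge the IAO charge. Around H2, the saddle point has N3-H2 with a bond order of 0.53 at the transition state and O2-H2 with a bond order of 0.36. Around H8, I find H8-O2 with a bond order of 0.30 and H8-N8 with a bond order of 0.60. I check how the pairs behave. Along the path N3-H2 and O2-H2 change together, and along the path H8-O2 and H8-N8 change together. I compare the two pairs directly. At the transition state, H8-N8 is less advanced than N3-H2.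

Where does the saddle point lie overall? The four forming and breaking bonds have made 43% of their change in bond order on average at the transition state. The saddle point is central, with a synchronicity of 0.72 at the transition state.

Now the charge question. Partner A has given up 0.19 e of charge at the transition state, and partner B has taken up 0.19 e of charge at the transition state. I check the oxygen, where the calculation has a charge of -0.72 e on O2 at the reactant end of the path and a charge of -0.83 e on O2 at the transition state.

How high is the climb? I read every energy as electronic energy at B3LYP-D3(BJ)/ma-def2-SVP (with p functions on hydrogen) in a conductor-like polarizable continuum model of water unless the sentence names something else, and every barrier as measured from the separated molecules; the geometries were optimised in that medium too. Level after level on the same structures (the saddle point and the minima on both sides, from B3LYP-D3(BJ)/ma-def2-SVP (with p functions on hydrogen)), the barrier in electronic energy above the separated molecules in a conductor-like polarizable continuum model of water reads 4.6 kcal/mol at B3LYP-D3(BJ)/ma-def2-SVP (with p functions on hydrogen), 5.8 kcal/mol at B3LYP-D3(BJ)/def2-TZVP, 4.5 kcal/mol at PBE0-D3(BJ)/def2-TZVP and 8.3 kcal/mol at ωB97M-V/def2-TZVP.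

Where does the step end? The calculation puts it at a reaction energy of -26.5 kcal/mol at B3LYP-D3(BJ)/ma-def2-SVP (with p functions on hydrogen) in a conductor-like polarizable continuum model of water, in electronic energy, between the separate, relaxed molecules of the two sides.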